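`O=[C:8]=[CH:6]Cl.CC(C)(C)OC[CH:5]=[O:7]`

To get from these two molecules to the ring, two new bonds have to be made and nothing has to be cut outright: C6-C5 forms and C8-O7 forms. In the same step, C6-C8 drops to a single bond and C5-O7 drops to a single bond. The partners are `O=[C:8]=[CH:6]Cl` and `CC(C)(C)OC[CH:5]=[O:7]`. In the first, C6 carries the chlorine and C8 carries the outer oxygen. In the second, an aldehyde, C5 carries the tert-butoxymethyl arm and O7 is the carbonyl oxygen. The product `CC(C)(C)OC[C@H:5]1[C@H:6](Cl)[C:8](=O)[O:7]1` has a four-membered ring of C5, C6, C8 and O7, with the chlorine on C6, the arm on C5 and a carbonyl at C8.

The saddle point and the minima on both sides were optimised at B3LYP-D3(BJ)/def2-SVP. Every other level here is a single point on those geometries. What a synthetic chemist wants from a step like this is a height to quote, but a barrier in a paper is always a barrier at some level. How far does the number differ from level to level on this one saddle point? Which way does each level shift it, and by how much? And what becomes of the reaction energy?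

Barriers are counted from the separated molecules; unless something else is named they are given in electronic energy, in the gas phase, at B3LYP-D3(BJ)/def2-SVP. Take the shifts one level at a time, beginning with the one that drops the dispersion correction and changes the basis set.

Going from B3LYP-D3(BJ)/def2-SVP to B3LYP/6-31G(d)//B3LYP-D3(BJ)/def2-SVP, in electronic energy in the gas phase, raises the barrier, counted from the separated molecules, by 4.8 kcal/mol. The next level keeps the basis set of the geometry's own level. Going from B3LYP-D3(BJ)/def2-SVP to ωB97X-D/def2-SVP//B3LYP-D3(BJ)/def2-SVP, in electronic energy in the gas phase, raises the barrier, counted from the separated molecules, by 3.7 kcal/mol. Now the same functional again, on a triple-zeta basis set. Going from B3LYP-D3(BJ)/def2-SVP to ωB97X-D/def2-TZVP//B3LYP-D3(BJ)/def2-SVP, in electronic energy in the gas phase, raises the barrier, counted from the separated molecules, by 5.8 kcal/mol. The last level keeps that basis set and brings in one further functional. Going from B3LYP-D3(BJ)/def2-SVP to ωB97M-V/def2-TZVP//B3LYP-D3(BJ)/def2-SVP, in electronic energy in the gas phase, raises the barrier, counted from the separated molecules, by 4.6 kcal/mol.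

Now the barriers themselves, in the same order, starting from the level of the geometry. That level gives a barrier of 11.6 kcal/mol in electronic energy above the separated molecules at B3LYP-D3(BJ)/def2-SVP in the gas phase. The first single point comes out at a barrier of 16.5 kcal/mol in electronic energy above the separated molecules at B3LYP/6-31G(d)//B3LYP-D3(BJ)/def2-SVP in the gas phase. Next stands a barrier of 15.3 kcal/mol in electronic energy above the separated molecules at ωB97X-D/def2-SVP//B3LYP-D3(BJ)/def2-SVP in the gas phase. The triple-zeta basis set on that functional gives a barrier of 17.4 kcal/mol in electronic energy above the separated molecules at ωB97X-D/def2-TZVP//B3LYP-D3(BJ)/def2-SVP in the gas phase. For the last level, the calculation has a barrier of 16.2 kcal/mol in electronic energy above the separated molecules at ωB97M-V/def2-TZVP//B3LYP-D3(BJ)/def2-SVP in the gas phase.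

That leaves the whole change, from the two separate molecules to the four-membered ring. The level of the geometry gives a -41.1 kcal/mol reaction energy in electronic energy between the separate, relaxed molecules of the two sides at B3LYP-D3(BJ)/def2-SVP in the gas phase. The first single point has a -37.0 kcal/mol reaction energy in electronic energy between the separate, relaxed molecules of the two sides at B3LYP/6-31G(d)//B3LYP-D3(BJ)/def2-SVP in the gas phase. Then comes a -45.9 kcal/mol reaction energy in electronic energy between the separate, relaxed molecules of the two sides at ωB97X-D/def2-SVP//B3LYP-D3(BJ)/def2-SVP in the gas phase. The next entry is a -39.7 kcal/mol reaction energy in electronic energy between the separate, relaxed molecules of the two sides at ωB97X-D/def2-TZVP//B3LYP-D3(BJ)/def2-SVP in the gas phase. The series closes with a -41.2 kcal/mol reaction energy in electronic energy between the separate, relaxed molecules of the two sides at ωB97M-V/def2-TZVP//B3LYP-D3(BJ)/def2-SVP in the gas phase.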